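How high is the barrier for this step, and how long is the new bond at the transition state: `c1c(c(Cl)cc(-c2nn(cc2-c2ccncc2)-[c:9]2[cH:4][c:2](NC(c3cc(C(F)(F)F)ccc3)=O)ccc2)c1)O.[CH3:1]>>c1ccc(C(F)(F)F)cc1C(N[C:2]1[C@H:4]([C:9](C=CC=1)n1cc(c(-c2ccc(c(c2)Cl)O)n1)-c1ccncc1)[CH3:1])=O`?

The first thought of a forecaster who saw only these structures was that C4 would change from flat to tetrahedral. The forecaster expected the odd electron to spread over the remaining five ring carbons.

The drawing shows an addition of a small carbon radical to a carbon of a six-membered aromatic ring.

Look at the drawing with that in mind. C4 carries a hydrogen and stands between C2, which bears the amide nitrogen, and C9, which bears the pyrazole nitrogen. One bond forms as drawn, C4-C1, and C4 keeps its hydrogen.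

Now let us follow the forecaster's argument. The forecaster reasoned that the step would cost the ring its aromatic character and gain a new bond. It assumed the methyl radical to be nearly neutral in polarity, and it expected polar effects to be small. The barrier should then depend mainly on that loss and on the stability of the adduct. The forecaster expected substantial spin density on C2 and C9. It reasoned that both nitrogen substituents would delocalise the odd electron, the amide through a lone pair and the pyrazole through its pi system. That should stabilise the adduct and to a lesser extent the transition state. The forecaster expected a barrier slightly below that of an unsubstituted ring. It also thought that the large substrate would attract the incoming radical by dispersion. The forecaster reasoned that an early transition state would leave the forming C4-C1 bond long.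

Now to the calculation: barriers start from the isolated molecules, as gas-phase electronic energy. OrbMol v2 (a neural network potential) produced the coordinates and energies.

Your first question asks for the height, and the step has a 5.7 kcal/mol barrier. The blind guess of 7.0 kcal/mol for the barrier was 1.3 kcal/mol too high. Across the whole step there is a reaction energy that comes to -21.1 kcal/mol between the separated, relaxed molecules of the two sides. A single initial conformer underlies the barrier.

For your second question, it helps to look at the ring around C4 as well. The two ring bonds at this carbon come in with C9-C4 of length 1.38 Å in the path's first minimum and C2-C4 at 1.39 Å at the path's reactant end. The same pair then shows C9-C4 at 1.41 Å at the saddle point and C2-C4 at 1.42 Å in the transition structure. Beyond that stand C9-C4 at 1.50 Å at the path's end and C2-C4 at 1.50 Å in the path's last minimum.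

That leaves the bond you asked about. The computation gives C4-C1 at 1.55 Å at the product end. The distance that answers you is C4-C1 at 2.21 Å at the saddle point. The forecast of 2.29 Å for C4-C1 lay 0.08 Å too long. The potential stands in for ωB97M-V with def2-TZVPD. The energy of the separated reactants was raised by four tenths of a kcal/mol, a shift fitted to DFT on steps of this kind.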